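Which groups sit on the reacting atoms of `CCC/[C:8](C)=[S+:3]/[O-:6].[CH:5]#[CH:4]>>CCC[C@:8]1(C)[S:3][O:6][CH:4]=[CH:5]1`? C8 carries a methyl group and a propyl group and is double-bonded to S3, the positively charged sulfur that bears the negatively charged O6. C4 and C5 are the two carbons of acetylene and carry only hydrogen. The step drawn here, read from left to right, is a 1,3-dipolar cycloaddition of a sulfine (a thiocarbonyl oxide) to an alkyne.

Which bonds must change? C8-C5 forms and O6-C4 forms, so a five-membered ring closes. In the same step C8-S3 drops to a single bond and C5-C4 drops to a double bond.

What barrier would the structures suggest? The forecaster reasoned that the two alkyl groups on C8 would raise the highest occupied orbital of the dipole and help its interaction with the empty orbital of the alkyne. Those groups were also expected to hinder the carbon end, where a quaternary centre would form. The bare alkyne should offer only a poor electronic match. The barrier should then lie between those of the least reactive dipoles and the very reactive ones.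

What driving force would they suggest? The forecaster argued that two new single bonds would replace the weak alkyne pi bond and the polarized carbon-sulfur pi bond. It reasoned that ring closure would relieve the charge separation. The weak sulfur-oxygen single bond in the ring should take some of that back. A clearly exothermic step should be the balance.

How high is the barrier? Unless something else is named, an energy here is an electronic energy at ωB97M-V/def2-TZVP on geometries from B3LYP-D3(BJ)/def2-SVP in the gas phase, and a barrier is counted from the separated molecules. The calculation finds a barrier in electronic energy above the separated molecules at ωB97M-V/def2-TZVP//B3LYP-D3(BJ)/def2-SVP in the gas phase that comes to 24.7 kcal/mol. The blind forecast of 18.0 kcal/mol for the barrier in electronic energy above the separated molecules at ωB97M-V/def2-TZVP//B3LYP-D3(BJ)/def2-SVP in the gas phase lies 6.7 kcal/mol under the calculated value.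

What do other levels make of the same saddle point? On the geometries optimised at B3LYP-D3(BJ)/def2-SVP, the saddle point's and those of the minima on both sides, the barrier in electronic energy above the separated molecules in the gas phase comes to 15.5 kcal/mol at B3LYP-D3(BJ)/def2-SVP, 14.7 kcal/mol at B3LYP-D3(BJ)/6-31G(d), 20.4 kcal/mol at M06-2X/6-311+G(d,p) and 24.7 kcal/mol at ωB97M-V/def2-TZVP.

How far does each move it from the level of the geometries? In electronic energy in the gas phase, the change from B3LYP-D3(BJ)/def2-SVP to B3LYP-D3(BJ)/6-31G(d)//B3LYP-D3(BJ)/def2-SVP moves the barrier, counted from the separated molecules, by 0.7 kcal/mol, which counts as about the same. In electronic energy in the gas phase, the change from B3LYP-D3(BJ)/def2-SVP to M06-2X/6-311+G(d,p)//B3LYP-D3(BJ)/def2-SVP raises the barrier, counted from the separated molecules, by 5.0 kcal/mol.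

Where does the step lead? The calculation gives a reaction energy in electronic energy between the minima at the two ends of the path at ωB97M-V/def2-TZVP//B3LYP-D3(BJ)/def2-SVP in the gas phase that comes to -45.3 kcal/mol. The path has a reaction energy in electronic energy between the minima at the two ends of the path at B3LYP-D3(BJ)/def2-SVP in the gas phase that comes to -54.5 kcal/mol. The two sides show a reaction energy in electronic energy between the separate, relaxed molecules of the two sides at ωB97M-V/def2-TZVP//B3LYP-D3(BJ)/def2-SVP in the gas phase that comes to -48.6 kcal/mol. The blind forecast of -42.0 kcal/mol for the reaction energy in electronic energy between the separate, relaxed molecules of the two sides at ωB97M-V/def2-TZVP//B3LYP-D3(BJ)/def2-SVP in the gas phase lies 6.6 kcal/mol over the calculated value.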